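Look at the groups on the reacting atoms as you read this drawing: `COC(=O)[C:5]#[N+:3][S-:7].CCO[C:8]1=[CH:4]CCC1>>CCO[C@:8]12CCC[C@H:4]1[C:5](C(=O)OC)=[N:3][S:7]2`. As drawn, from left to right, this step is a 1,3-dipolar cycloaddition of a nitrile sulfide to an alkene. What do you find on the nitrile sulfide? C5 carries a methyl ester group and is joined by a triple bond to N3, which bears the formal plus charge; S7, at the other end of the chain, is bonded to N3 alone and bears the formal minus charge. And the alkene partner? It is ethoxycyclopentene, a ring of five carbons. C8 carries the ethoxy group through its oxygen and is doubly bonded to C4. C4 carries one hydrogen, and each of these two carbons has a ring methylene as its remaining neighbour.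

What stands on the product side? You have one neutral molecule, with no formal charge on any atom. Which bonds are new? C5-C4 forms, and S7-C8 forms, and a new ring of five atoms closes: C4, C5, N3, S7 and C8. Which bonds are gone? The drawing shows none that disappears outright. C5-N3 drops to a double bond, and C4-C8 drops to a single bond. C4 and C8 are the two atoms shared by the two rings of the product. C8 now bears the ethoxy oxygen, S7 and two carbons, and it has no hydrogen. C4 bears its hydrogen, C5, C8 and a ring methylene. C5 still bears the methyl ester group. Both C4 and C8 are drawn as stereocentres.

Both levels are run on one set of geometries, from B3LYP-D3(BJ)/def2-SVP; by reaction energy is meant the difference between the separate, relaxed molecules of the two sides; all energies are electronic energies in the gas phase. For this step the calculation gives a reaction energy of -37.9 kcal/mol at B3LYP/def2-SVP and of -49.5 kcal/mol at B3LYP-D3(BJ)/def2-SVP: the reaction energy shifts by -11.6 kcal/mol. Over 792 counted steps of this class, the median shift is -10.1 kcal/mol, with eight of ten between -11.9 kcal/mol and -8.1 kcal/mol; among those counted, this step lies inside that span. On a further step of the class, its reaction energy at B3LYP/def2-SVP less 10.1 kcal/mol stands for the one at B3LYP-D3(BJ)/def2-SVP, give or take 2.0 kcal/mol, that span's farthest reach from its median; the margin is on the shift between the two levels alone, not on how accurate either level is. Worked on this step, -37.9 kcal/mol less 10.1 kcal/mol makes -48.0 kcal/mol, where B3LYP-D3(BJ)/def2-SVP gives -49.5 kcal/mol, a gap of 1.5 kcal/mol, inside the margin. For steps of this kind the more reliable ωB97M-V/def2-TZVP puts the reaction energy about 8 kcal/mol lower than B3LYP-D3(BJ)/def2-SVP does, which would make it about -58 kcal/mol for this step.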